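Student: For `C[CH2:1]C.C[CH:4](CO)[CH:3]=O>>C[CH2:4]CO.C[CH:1](C)[CH:3]=O`, how far apart do the barriers from two kinds of calculation lie, and what do I allow for on a next step of this sort?

Tutor: C4-H1 and C1-C3 have to form, and C1-H1 and C3-C4 have to break. In this step, as in every member of its class, a carbon-carbon bond forms, a carbon-hydrogen bond forms, a carbon-carbon bond breaks and a carbon-hydrogen bond breaks; the members are steps that start from two molecules, all from a public data set and recomputed here. Of a structure only the changing bonds, and which of them have an atom in common, decide on membership; 10 non-hydrogen atoms is the largest member's size. Take the two molecules as drawn. One is propane, and its reacting atom is the central carbon C1, which carries two methyl groups and two hydrogens, one of them H1. The other is a hydroxy aldehyde. Its aldehyde carbon C3 carries a double-bonded oxygen and one hydrogen, and it is attached to C4. C4 carries a methyl group, a hydroxymethyl group and one hydrogen. Both molecules are neutral. At the saddle point the reacting atoms C1, H1, C4 and C3 form a ring of four atoms. C4-H1 is a new bond, and C4 now bears two hydrogens beside its methyl and hydroxymethyl groups: that molecule is propanol. C1-C3 is a new bond too, and C1 now bears the aldehyde group, two methyl groups and one hydrogen: that molecule is isobutyraldehyde. Gas phase, electronic energies, barriers from the separated molecules; the geometries come from B3LYP-D3(BJ)/def2-SVP. From B3LYP-D3(BJ)/def2-SVP to ωB97M-V/def2-TZVP this step's barrier goes from 76.2 kcal/mol to 80.3 kcal/mol: by +4.1 kcal/mol. In its class, 86 steps computed alike, the same change comes to +5.7 kcal/mol in the median and to between +4.0 kcal/mol and +8.3 kcal/mol in eight of ten: this step lies inside that span. The barrier at ωB97M-V/def2-TZVP of a next step computed alike is estimated by its barrier at B3LYP-D3(BJ)/def2-SVP with the class's median added, give or take 2.6 kcal/mol: it held in eight of ten or more of these steps. If nothing is added, this step's barrier at B3LYP-D3(BJ)/def2-SVP is 4.1 kcal/mol off the one at ωB97M-V/def2-TZVP; adding the median gives 81.9 kcal/mol and leaves 1.6 kcal/mol: within the allowance. This step is itself among the 86 steps counted.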